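`Cl[C:2]([CH:9]=[C:3]=[O:7])=[O:6].FC(F)(F)[C:10](C(F)(F)F)=[O:1]>>FC(F)(F)[C:10]1(C(F)(F)F)[O:6][C:2](Cl)=[CH:9][C:3](=[O:7])[O:1]1`

`c1ccc([C:2]([CH:9]=[C:3]=[O:7])=[O:6])cc1.FC(F)(F)[C:10](C(F)(F)F)=[O:1]>>FC(F)(F)[C:10]1(C(F)(F)F)[O:6][C:2](c2ccccc2)=[CH:9][C:3](=[O:7])[O:1]1`

The two reactions shown share their class: either one, taken from left to right as drawn, is a [4+2] cycloaddition of an alpha-oxoketene with a carbonyl compound to a 1,3-dioxin-4-one.

Same in both reactions: the ketone on the left-hand side, with two trifluoromethyl groups on its carbonyl carbon C10 and O1 as its carbonyl oxygen. Same too is the chain of the other left-hand molecule: O6 double-bonded to C2, C2 singly bonded to C9, C9 carrying one hydrogen and double-bonded to C3, and C3 double-bonded to O7. Each right-hand side is one molecule with a six-membered ring. Its ring atoms, in order, are C10, O6, C2, C9, C3 and O1, with O1 joined back to C10. New on the right are two bonds: O6-C10 forms and C3-O1 forms. Atoms bonded on the left all stay bonded; what is gone is double bonds. O6-C2 drops to a single bond. C9-C3 drops to a single bond. C10-O1 drops to a single bond. C2-C9 rises to a double bond. The one group that differs: the chloro member has a chlorine atom on C2, the phenyl member a phenyl ring on C2. On the left-hand side that group sits on C2, an atom whose bonds change, right next to O6, which takes up one of the new bonds. On the right-hand side it sits on C2 as a ring atom between O6 and C9, with C2-C9 as its double bond.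

Neither the kind of energy nor the level changes: each number is an electronic reaction energy at B3LYP-D3(BJ)/def2-SVP; in the solvent model no structure is relaxed again: reactants and products stand as optimised in the gas phase; lower means further towards the negative; at 1.0 kcal/mol or less apart, two reaction energies are too close to call; one definition serves both members: right-hand side less left-hand side, taken between the separate, relaxed molecules of the two sides.

The chloro member's reaction energy in the gas phase amounts to -21.5 kcal/mol, the phenyl member's to -36.3 kcal/mol: a difference of 14.8 kcal/mol, and the phenyl member lies lower.

Taken in a conductor-like polarizable continuum model of acetonitrile, the reaction energy is -19.2 kcal/mol in the chloro member's case and -34.3 kcal/mol in the phenyl member's, so that the phenyl member lies 15.1 kcal/mol lower.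

The difference, the phenyl member's reaction energy less the chloro member's, is itself a reaction energy: that of a formal exchange, the phenyl member's reaction run forwards and the chloro member's run backwards.

The shifts from the gas phase to the conductor-like model of acetonitrile are +2.3 kcal/mol (the chloro member) and +2.0 kcal/mol (the phenyl member); the difference between the two changes by 0.3 kcal/mol, from -14.8 kcal/mol to -15.1 kcal/mol.

The count for this class covers 824 pairs built from 468 reactions: one reaction energy shifts by 1.7 kcal/mol and a pair's difference by 0.5 kcal/mol (median sizes); in eight pairs out of ten the difference changes by 1.1 kcal/mol at most; a lower member is named in the gas phase in 551 pairs; in the conductor-like model of acetonitrile that member stays lower in 502, gives way in 1, and the call is too close in 48; this pair is part of that count.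

For one more pair from the class, the difference in the gas phase serves as the estimate in the conductor-like model of acetonitrile, to within 1.1 kcal/mol eight times out of ten; in 502 of the 551 ranked pairs the lower member stays the same; the 0.5 kcal/mol of a difference compares with 1.7 kcal/mol for a reaction energy on its own: at least double; the accuracy of the continuum model is not what these counts test.

This pair's own difference changes by 0.3 kcal/mol between the two settings, within the rule's 1.1 kcal/mol; the ranking is the same both times: the phenyl member lies lower in the gas phase and in the conductor-like model of acetonitrile.

How often such an estimate holds was counted on some computed cases of the class; for further cases it may hold less often.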